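At the reactant end of the path stands `N/[CH:2]=[C:7](\N)N[CH:3]=O`, an open chain. C2 and C7 are joined by a double bond, and each of them carries an amino group. C7 is also bonded to a nitrogen that leads on to the formyl carbon C3, and C3 holds its oxygen and the hydrogen H3. The product is `N[CH2:2][C:7]1(N)N[C:3]1=O`. A comparison of the two drawings gives the list of changes. C7-C3 forms. This new bond joins two carbons that are already linked through the nitrogen, so a ring of three atoms closes in the product, made of C7, the nitrogen and C3. C3-H3 breaks. C2-H3 forms, so the formyl hydrogen ends on the carbon at the other end of the former double bond. C7-C2 drops to a single bond. At the saddle point the reacting atoms H3, C2, C7 and C3 form a ring of four atoms.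

The drawings leave several questions open. Do the carbon-carbon bond and the hydrogen transfer change in one sweep, or one after the other? Where on the path does the transition state lie? How high is the barrier?

Two conventions are needed for the walk along the path: what follows is electronic energy at B3LYP-D3(BJ)/def2-SVP in the gas phase wherever nothing else is named, with each barrier counted from the minimum at the reactant end of the path, and the bond orders are of Wiberg's kind, in the IAO basis.

The place to begin is the middle of the stretch, and the things to look at there are the distance between C7 and C3 and the position of H3 relative to its two carbons. In the computed path, 48% into the stretch of the path in which the bonds change, the electronic energy at B3LYP-D3(BJ)/def2-SVP in the gas phase stands at 67.3 kcal/mol above the minimum at the reactant end of the path; C2-H3 is 2.02 Å long (bond order 0.02), C7-C3 is 1.67 Å long (0.47), C3-H3 is 1.12 Å long (0.86).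

The next thing to look at is the hydrogen itself, at a point close to the top of the profile, where its distances to C3 and to C2 can be set side by side with the length of the ring bond. There, 76% into that stretch the energy stands at 91.1 kcal/mol; C2-H3 is 1.56 Å long (bond order 0.40), C7-C3 is 1.53 Å long (0.77), C3-H3 is 1.41 Å long (0.43).

Which of the bonds, then, sets the sequence? As for ring closure against the loss of the formyl hydrogen, along the path C7-C3 changes before C3-H3. For the two bonds to hydrogen, along the path C3-H3 and C2-H3 change together.

Where is the top of the profile? On the same scale, the transition state lies at 74% of the stretch of the path in which the bonds change.

What remains is the height. The path itself yields a barrier in electronic energy above the minimum at the reactant end of the path at B3LYP-D3(BJ)/def2-SVP in the gas phase that comes to 91.4 kcal/mol. A single-point energy on the same geometries yields a barrier in electronic energy above the minimum at the reactant end of the path at ωB97M-V/def2-TZVP//B3LYP-D3(BJ)/def2-SVP in the gas phase that comes to 91.2 kcal/mol.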